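On the benzyl member, `[BH3-:5][N+:9](Cc1ccccc1)=[C:7](C)C`, and the tert-butyl member, `[BH3-:5][N+:9](=[C:7](C)C)C(C)(C)C`, the reacting atoms have the same neighbours: B5 bears H5 and two further hydrogens, C7 bears two methyl groups, and N9, formally positive, joins the two and is doubly bonded to C7. The step as drawn for the benzyl member is `C[C:7](C)=[N+:9](Cc1ccccc1)[BH3-:5]>>C[CH:7](C)[N:9](Cc1ccccc1)[BH2:5]`, and for the tert-butyl member it is `CC(C)(C)[N+:9]([BH3-:5])=[C:7](C)C>>CC(C)(C)[N:9]([BH2:5])[CH:7](C)C`. H5 moves from B5 to C7: H5-C7 forms, B5-H5 breaks, and C7-N9 drops to a single bond. What differs is the third substituent on N9, a methylene carrying a phenyl ring in one member and a carbon carrying three methyl groups in the other. N9 carries neither the forming nor the breaking bond, yet it stands next to both C7 and B5.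

What should such a group do to the transfer of H5? The forecaster reasoned that the tert-butyl group would feed the cationic nitrogen better than the benzyl group, whose phenyl ring would pull on the methylene. It expected the benzyl member to keep the more electrophilic C7 and a less stabilised reactant, and it reasoned that this member should sit closer to its transition state in energy. The forecaster pictured the tert-butyl group pressing on the methyl groups of C7 and on the boron as the transfer tightened. A benzyl group should swing its phenyl ring away behind the methylene spacer. The forecaster concluded that both effects would give the benzyl member the lower barrier, and it guessed a clear size for the gap.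

Unless something else is named, an energy here is an electronic energy at ωB97M-V/def2-TZVP on geometries from B3LYP-D3(BJ)/def2-SVP in the gas phase, and a barrier is counted from the reactant at its lowest located minimum. On direction, the blind forecast that the benzyl member would have the lower barrier does not hold: the barrier in electronic energy above the reactant at its lowest located minimum at ωB97M-V/def2-TZVP//B3LYP-D3(BJ)/def2-SVP in the gas phase for the tert-butyl member, 20.3 kcal/mol, is lower than that for the benzyl member, 25.5 kcal/mol. The size of the gap comes next: the blind forecast of 1.5 kcal/mol for the gap by which the benzyl member would lie below the other, both barriers taken in electronic energy above the reactant at its lowest located minimum at ωB97M-V/def2-TZVP//B3LYP-D3(BJ)/def2-SVP in the gas phase, came out 6.7 kcal/mol too large. Going from the benzyl group to the tert-butyl group on N9, the barrier in electronic energy above the reactant at its lowest located minimum at ωB97M-V/def2-TZVP//B3LYP-D3(BJ)/def2-SVP in the gas phase of the tert-butyl member lies 5.2 kcal/mol below that of the benzyl member.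

Now the transition state of each member. Bond orders are Wiberg bond orders in the IAO basis, at B3LYP-D3(BJ)/def2-SVP. The group on N9 stands next to C7, which receives H5. The bond to ask about is H5-C7, and then B5-H5 at the boron end. The two members are about the same in the H5-C7 distance, the B5-H5 distance, the share of its change in bond order that H5-C7 has made and the share of its change in bond order that B5-H5 has made, all at the transition state. Along the path, the transition state is early in both members.

Each path ends at a product with the former H5 on C7 and a boron holding two hydrogens: `BN(Cc1ccccc1)C(C)C` for the benzyl member and `BN(C(C)C)C(C)(C)C` for the tert-butyl member. At that end of the step, the reaction energy in electronic energy between the separate, relaxed molecules of the two sides at ωB97M-V/def2-TZVP//B3LYP-D3(BJ)/def2-SVP in the gas phase for the tert-butyl member, -30.2 kcal/mol, is lower than that for the benzyl member, -23.2 kcal/mol. A second pair of barriers closes the comparison: the barrier in electronic energy above the reactant at its lowest located minimum at B3LYP-D3(BJ)/def2-SVP in the gas phase for the tert-butyl member, 21.2 kcal/mol, is lower than that for the benzyl member, 27.2 kcal/mol.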